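Question: for the shift of one hydrogen from a ring carbon to the neighbouring ring nitrogen in `Nc1[cH:9][n:5][nH]c1`, describe how the changing bonds and the energy develop along the reaction path, and give the barrier.

Answer. The reactant is a five-membered ring with two adjacent nitrogen atoms and three carbon atoms. One of the nitrogen atoms carries a hydrogen; the other, N5, carries none. C9 is bonded directly to N5 and bears the hydrogen H9. On its other side C9 is bonded to the ring carbon that holds the amino group, so the amino group sits next to the reacting carbon. With labels the reaction is `Nc1c[nH][n:5][cH:9]1>>Nc1[cH+][nH][nH:5][c-:9]1`. In the product `Nc1[c-:9][nH:5][nH][cH+]1` both ring nitrogen atoms carry a hydrogen, C9 is drawn with a formal negative charge and without a hydrogen, and the ring carbon on the other side of the amino-bearing carbon is drawn with a formal positive charge.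

Two bonds change. C9-H9 breaks. N5-H9 forms. N5 and C9 are already neighbours, so the three reacting atoms make up a three-membered ring at the transition state.

Four things are open. Where do the atoms stand near the reactant end and near the product end of the stretch in which the bonds change? Where on that stretch does the transition state lie? How far has each of the two bonds come there? How high is the barrier?

Two conventions come in ahead of the numbers. For the energies, unless something else is named, an energy here is an electronic energy at B3LYP-D3(BJ)/def2-SVP in the gas phase, and a barrier is counted from the minimum at the reactant end of the path. For the bonds, bond orders are Wiberg bond orders in the IAO basis.

Look at H9 between its two partners near the reactant end of the stretch. The calculation gives that 3% into the stretch of the path in which the bonds change, the electronic energy at B3LYP-D3(BJ)/def2-SVP in the gas phase stands at 46.6 kcal/mol above the minimum at the reactant end of the path; N5-H9 is 1.64 Å long (bond order 0.05), C9-H9 is 1.14 Å long (0.88).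

The next thing to look at is the top of the path. According to the calculation, the transition state lies at 55% of the stretch of the path in which the bonds change. On the position of this point, judged by how far the bond changes have come, the transition state is central. As for the two bonds, C9-H9 and N5-H9 are about equally far along at the transition state. On the course of the whole change, along the path the bonds change in one stage.

The height of that top point is the barrier. The calculation gives a barrier of 79.4 kcal/mol in electronic energy above the minimum at the reactant end of the path at B3LYP-D3(BJ)/def2-SVP in the gas phase. On the same geometries the calculation gives a barrier of 77.2 kcal/mol in electronic energy above the minimum at the reactant end of the path at ωB97M-V/def2-TZVP//B3LYP-D3(BJ)/def2-SVP in the gas phase.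

What remains is the product side, where the place of H9 relative to N5 and to C9 is again the thing to read, along with the energy. There the calculation gives that 93% into the stretch of the path in which the bonds change, the electronic energy at B3LYP-D3(BJ)/def2-SVP in the gas phase stands at 67.5 kcal/mol above the minimum at the reactant end of the path; N5-H9 is 1.05 Å long (bond order 0.82), C9-H9 is 1.71 Å long (0.06).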